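In `CO[B:9](OC)[CH2:8]/[CH:1]=[CH:2]/Cl.c1coc([CH:4]=[O:7])n1>>CO[B:9](OC)[O:7][C@H:4](c1ncco1)[C@@H:2](Cl)[CH:1]=[CH2:8]`, C2-C4 and B9-O7 have to form and C8-B9 has to break. The step drawn here, read from left to right, is an allylboration of an aldehyde.

The boron compound, `CO[B:9]([CH2:8]/[CH:1]=[CH:2]/Cl)OC`, is a dimethyl boronate: B9 carries two methoxy groups and the methylene carbon C8. C8 is bonded to C1, and C1 stands in a carbon-carbon double bond to C2, which bears a chlorine atom and one hydrogen; the chlorine and C8 are drawn trans across that double bond. The aldehyde, `[O:7]=[CH:4]c1ncco1`, is built on an oxazole, a ring of five atoms with one oxygen and one nitrogen. C4, the carbonyl carbon, is attached to the ring carbon that lies between these two heteroatoms; it bears one hydrogen, and O7 is its carbonyl oxygen.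

The new carbon-carbon bond C2-C4 forms between the chlorine-bearing end of the alkene and the carbonyl carbon. B9-O7 forms between boron and the carbonyl oxygen. C8-B9 breaks. O7-C4 drops to a single bond, C2-C1 drops to a single bond, and C1-C8 rises to a double bond. At the saddle point the reacting atoms B9, O7, C4, C2, C1 and C8 form a ring of six atoms, in a chair.

The product, `[CH2:8]=[CH:1][C@H:2](Cl)[C@H:4]([O:7][B:9](OC)OC)c1ncco1`, has a terminal vinyl group made of C1 and C8, and C2 and C4 are drawn as adjacent stereocentres: C2 bears the chlorine, and C4 bears the oxazole ring and O7. B9 now bears three oxygen atoms, O7 and those of the two methoxy groups, and no carbon.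

On geometries from B3LYP-D3(BJ)/def2-SVP throughout: electronic energies in the gas phase, with barriers from the complex of the two partners. The two molecules first bind to a complex that lies 11.5 kcal/mol below them at B3LYP-D3(BJ)/def2-SVP; the saddle point lies above that complex and 1.4 kcal/mol below the separated molecules: hence the barriers here count from the complex. One caution: in a basis of this size each partner borrows the other's basis functions once the two are close, which lowers the complex and the transition state by a few kcal/mol against the separated molecules (basis-set superposition).

This step's barrier is 10.1 kcal/mol at B3LYP-D3(BJ)/def2-SVP and 13.2 kcal/mol at B3LYP-D3(BJ)/def2-TZVP: it moves by +3.1 kcal/mol. Over 112 steps of the class, computed alike, that change has a median of +3.2 kcal/mol; its middle eight tenths run from +2.5 kcal/mol to +3.6 kcal/mol: this step lies inside that span. The barrier at B3LYP-D3(BJ)/def2-SVP with the class's median added came within 0.7 kcal/mol of the barrier at B3LYP-D3(BJ)/def2-TZVP in eight of ten or more of these steps: allow for as much on a next step of the class. For this step too the sum came within the allowance: 13.3 kcal/mol, 0.1 kcal/mol from its barrier at B3LYP-D3(BJ)/def2-TZVP; with nothing added the two barriers lie 3.1 kcal/mol apart; this step is itself among the 112 steps counted.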